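What has to be made and what has to be broken in `Fc1c(F)c(F)c([N:1]=[N+:6]=[N-:5])c(F)c1F.NC(=O)[CH:9]=[CH2:2]>>NC(=O)[C@@H:9]1[N:1](c2c(F)c(F)c(F)c(F)c2F)[N:6]=[N:5][CH2:2]1`? Two bonds form, N1-C9 and N5-C2. N1 carries the ring with five fluorine atoms, C9 carries the amide group, and C2 is the methylene end of the carbon chain. Nothing is broken outright: C9-C2 drops to a single bond, and N1-N6 drops to a single bond. The product holds a five-membered ring, running through N1, N6, N5, C2 and C9 in turn. As drawn, from left to right, this step is a 1,3-dipolar cycloaddition of an azide to an alkene.

A sceptic asks next where the structures behind any energy come from. At the saddle point the reacting atoms form a ring of five atoms, and that saddle point and the minima on both sides were optimised at B3LYP-D3(BJ)/def2-SVP. Every other level here is a single point on those geometries. Two things are open. How high is the barrier at the geometry's own level? And what do the other levels give for this same saddle point?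

Any number needs its convention: energies are given in electronic energy at B3LYP-D3(BJ)/def2-SVP in the gas phase, unless something else is named, and a barrier is counted from the separated molecules. For the level of the optimisation, the calculation finds a barrier in electronic energy above the separated molecules at B3LYP-D3(BJ)/def2-SVP in the gas phase that comes to 6.9 kcal/mol.

Keep the basis set and turn to the next functional, B3LYP/def2-SVP: what barrier belongs to it? Computed this way, the step has a barrier in electronic energy above the separated molecules at B3LYP/def2-SVP//B3LYP-D3(BJ)/def2-SVP in the gas phase that comes to 16.0 kcal/mol. Then keep the functional of the optimisation and turn to the next basis set, B3LYP-D3(BJ)/def2-TZVP: what stands there? The saddle point now carries a barrier in electronic energy above the separated molecules at B3LYP-D3(BJ)/def2-TZVP//B3LYP-D3(BJ)/def2-SVP in the gas phase that comes to 11.7 kcal/mol.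

What about the two ends of the step, the separated reactants and the ring product? Taking the levels in the same order, the step has a reaction energy of -28.3 kcal/mol in electronic energy between the separate, relaxed molecules of the two sides at B3LYP-D3(BJ)/def2-SVP in the gas phase. Next comes a reaction energy of -20.1 kcal/mol in electronic energy between the separate, relaxed molecules of the two sides at B3LYP/def2-SVP//B3LYP-D3(BJ)/def2-SVP in the gas phase. Then stands a reaction energy of -21.0 kcal/mol in electronic energy between the separate, relaxed molecules of the two sides at B3LYP-D3(BJ)/def2-TZVP//B3LYP-D3(BJ)/def2-SVP in the gas phase.

One thing remains to be pinned down: what separates each barrier from the one at the geometry's own level? In electronic energy in the gas phase, the change from B3LYP-D3(BJ)/def2-SVP to B3LYP/def2-SVP//B3LYP-D3(BJ)/def2-SVP raises the barrier, counted from the separated molecules, by 9.1 kcal/mol. In electronic energy in the gas phase, the change from B3LYP-D3(BJ)/def2-SVP to B3LYP-D3(BJ)/def2-TZVP//B3LYP-D3(BJ)/def2-SVP raises the barrier, counted from the separated molecules, by 4.8 kcal/mol. Outside that comparison, ωB97M-V/def2-TZVP, which benchmarks usually find more accurate, gives this step a barrier of 13.8 kcal/mol and a reaction energy of -30.7 kcal/mol on the same geometries.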